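The bonds that have to be made and broken stand between the labelled atoms of this reaction: `C[N+:5](C)([C@@H:9](C1OCCO1)[CH:3]=[CH2:6])[O-:7]>>C[N:5](C)[O:7][CH2:6]/[CH:3]=[CH:9]\C1OCCO1`. As drawn, from left to right, this step is a [2,3]-Meisenheimer rearrangement of an allylic amine oxide. The atoms O7, N5, C9, C3 and C6 form an open chain in the reactant, `[CH2:6]=[CH:3][C@H:9](C1OCCO1)[N+:5](C)(C)[O-:7]`, with O7 and C6 at its two ends. C6-O7 is the new bond on the product side, joining those two ends, and C9-N5 is lost. The reactant is a tertiary amine oxide, with a formal positive charge on N5 and a formal negative charge on O7. The product, `C[N:5](C)[O:7][CH2:6]/[CH:3]=[CH:9]\C1OCCO1`, is an allyl ether of dimethylhydroxylamine and carries no formal charge. In the reactant, C6 is the terminal methylene carbon of the vinyl group and C3 is its inner carbon. C6-C3 drops to a single bond, and C3-C9 rises to a double bond. C9 is drawn as a stereocentre of defined configuration on the reactant side and is an alkene carbon on the product side. It carries a dioxolane ring, attached through the carbon that stands between the two ring oxygens. The dioxolane ring has five members, two of them oxygen atoms. The drawing gives the new double bond the Z geometry, with C6 and the dioxolane ring on the same side. In this class one molecule becomes another; the geometries, the harmonic frequencies and the energies all come from one level, B3LYP-D3(BJ)/def2-SVP in the gas phase; a reaction energy here is the product side's energy less the reactant side's, taken between the reactant and the product, each at its lowest located minimum; 298.15 K, every species an ideal gas at 1 atm; the entropy term means minus the temperature times the entropy of the product side less that of the reactant side, so lost entropy shows as a plus. A correction of -1.1 kcal/mol leads from this step's reaction energy of -14.0 kcal/mol in electronic energy to -15.1 kcal/mol in free energy. -1.1 kcal/mol is the entropy term by itself: with the count of molecules unchanged, translation carries over and rotation nearly so. For the 17,607 computed steps of whatever class in which one molecule becomes another, the largest with 26 non-hydrogen atoms, the median correction is +0.1 kcal/mol, four in five from -1.6 kcal/mol to +3.1 kcal/mol; a step of an unknown class can go by the rule by the count of molecules: its electronic reaction energy alone, with a margin of 3.0 kcal/mol. Among 91 counted steps of this class the median correction is -1.8 kcal/mol; -2.5 kcal/mol to -1.0 kcal/mol holds four in five; this step lies inside that range. For a further step of the class: take 1.8 kcal/mol off its electronic reaction energy to obtain the one in free energy; margin 0.8 kcal/mol, that range's farthest reach from its median, which covers at least four in five of the counted steps; a margin here is on the correction alone, not on the reaction energy's own accuracy. Here the rule by the count of molecules leaves -14.0 kcal/mol as it stands, and the calculation gives -15.1 kcal/mol: a gap of 1.1 kcal/mol, inside that rule's margin of 3.0 kcal/mol. By the class's rule the estimate is -14.0 kcal/mol less 1.8 kcal/mol, or -15.8 kcal/mol: a gap of 0.7 kcal/mol to the computed -15.1 kcal/mol, inside that rule's margin of 0.8 kcal/mol; the nearer estimate is the class's.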